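Which bonds have to be made and broken between the labelled atoms of `CC(Cl)=[C:2]=[O:6].C[C:3](F)=[C:4]=O>>C/C(Cl)=[C:2]1\[O:6][C:4](=O)[C@:3]1(C)F`?

As drawn, from left to right, this step is a [2+2] cycloaddition of two ketenes to a 4-alkylidene beta-lactone (the diketene type).

Two bonds form: C3-C2 and C4-O6. Each of them joins an atom of one ketene to an atom of the other. Two bonds that are double in the reactants change as well: C3-C4 drops to a single bond, and C2-O6 drops to a single bond. Neither of these two is lost, so the atoms they join stay bonded in the product.

What are the two molecules? The ketene `CC(Cl)=[C:2]=[O:6]` has C2 as its central carbon and O6 as its oxygen, and C2 is double-bonded to both O6 and a carbon that carries a chlorine and a methyl group. The ketene `C[C:3](F)=[C:4]=O` has C4 as its central carbon and C3 as its outer carbon. C3 carries a fluorine and a methyl group, and C4 carries an oxygen of its own.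

Which double bond of each ketene takes part? The chlorine ketene reacts across its carbon-oxygen double bond, C2-O6. The fluorine ketene reacts across its carbon-carbon double bond, C3-C4. The remaining double bond of each ketene stays in place: the one from C2 to the chlorine-bearing carbon, and the one from C4 to its oxygen.

What sits on or next to the reacting atoms? C3 bears the fluorine and the methyl group directly, and both stay on it. C2 bears no halogen itself: the chlorine and the second methyl group stand one atom away, on its outer neighbour. O6 carries no group at all, and the only substituent on C4 is its oxygen.

What does the product look like? The molecule `C/C(Cl)=[C:2]1\[O:6][C:4](=O)[C@:3]1(C)F` holds a four-membered ring with one oxygen in it. Going round this ring, the atoms are C2, O6, C4 and C3, and C3 is bonded back to C2. C4 is now the carbonyl carbon of the lactone. C3 has four different substituents, and it is a stereocentre. C2 keeps its double bond to the carbon with the chlorine and the methyl group, which now stands outside the ring.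

At B3LYP-D3(BJ)/def2-SVP in the gas phase: electronic energies, counted from the complex of the two partners; a bond's progress is the share made of its change in Wiberg bond order between the path's two ends. 16.4 kcal/mol is the barrier, -41.5 kcal/mol the reaction energy. The saddle point in numbers: C3-C2 2.01 Å (bond order 0.38) and C4-O6 2.43 Å (bond order 0.10).

On the mean the two forming bonds have come 25% of their way at the saddle point; the 251 steps of its class computed alike show a median of 33%, eight of ten between 26% and 44%: this step lies at the lower edge of that span, within a point of its end. Up to a reaction energy of -30.8 kcal/mol, their median, these steps make up the more downhill half, with saddle points at a median of 28%; the other half at 39%: in this class the bonds have come less far at the saddle points of the more downhill steps; this step is of the more downhill half. Three classes, computed alike and ordered by their median reaction energies, each with that median and, behind it, the median of how far the bonds have come at its saddle points: 118 steps of the kind a 1,3-dipolar cycloaddition of a nitrile oxide to an alkyne: -76.2 kcal/mol, 18%; this step's own class, 251 steps: -30.8 kcal/mol, 33%; 58 steps of the kind a 1,5-electrocyclisation of a vinyldiazo compound to a 3H-pyrazole: -2.4 kcal/mol, 41%. In 97 of every 100 steps of this step's class the bond that stands in C3-C2's place is further along at the saddle point than the one in C4-O6's, in 0 the other way round; in 3 the two are level or no call can be made; in this step C3-C2 is the further along. On a next step of this step's class allow for 11 points to either side of the class's median: eight of ten or more of its steps lie within that; less far the more downhill that next step is. At the more reliable ωB97M-V/def2-TZVP the median reaction energy for the 1,5-electrocyclisation of a vinyldiazo compound to a 3H-pyrazole would be about -9 kcal/mol in place of -2.4 kcal/mol.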